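`COC(=O)C[S@@:8](=O)[O:1][CH2:9][CH:6]=[CH2:7]`

Sulfur S8 in `COC(=O)C[S@@:8](=O)[O:1][CH2:9][CH:6]=[CH2:7]` bears three groups: a doubly bonded oxygen, a methylene carbon standing between sulfur and the methyl ester group, and the single-bonded oxygen O1. O1 holds the allyl chain: the methylene C9 sits on oxygen, then comes the alkene carbon C6, then the terminal methylene C7, with C6 and C7 sharing the double bond. The other side of the arrow is `COC(=O)C[S@:8](=O)([CH2:7][CH:6]=[CH2:9])=[O:1]`. The step drawn here, read from left to right, is a [2,3] rearrangement of an allyl sulfinate to an allyl sulfone. The carbon-oxygen bond C9-O1 breaks, and the new bond C7-S8 forms at the other end of the allyl chain. C7-C6 drops to a single bond, C6-C9 rises to a double bond, and O1-S8 rises to a double bond. S8 now bears C7 and two doubly bonded oxygens, and C9 ends as the terminal methylene of the new alkene. At the saddle point the reacting atoms S8, O1, C9, C6 and C7 form a ring of five atoms. Geometries from B3LYP-D3(BJ)/def2-SVP; on them electronic energies in the gas phase, barriers from the reactant at its lowest located minimum. This step's barrier reads 37.5 kcal/mol at M06-2X/def2-TZVP and 35.6 kcal/mol at ωB97M-V/def2-TZVP, a move by -1.9 kcal/mol. Among the 38 steps of its class computed alike the median move is -1.4 kcal/mol; between -1.8 kcal/mol and -1.1 kcal/mol lie eight of ten: this step lies under the lower end of that span. For a next step computed alike expect the barrier at ωB97M-V/def2-TZVP within 0.4 kcal/mol of its barrier at M06-2X/def2-TZVP plus the class's median: of the steps counted, eight of ten or more bear that out. Taken as it is, this step's barrier at M06-2X/def2-TZVP misses the one at ωB97M-V/def2-TZVP by 1.9 kcal/mol; once the median is added the distance is 0.5 kcal/mol (the sum: 36.1 kcal/mol): outside the allowance. This step belongs to the 38 steps counted.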